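The structures frame this case directly: `C([CH:8]=[CH2:9])Oc1c(O)cc(C(c2ccccc2)(c2ccccc2)c2ccccc2)c[c:3]1>>c1ccc(C(c2ccccc2)(c2ccccc2)c2cc(c3[c:3](c2)[CH2:9][CH:8]CO3)O)cc1`. In the reactant, C3 is the radical centre on the benzene ring. The neighbouring ring carbon bears the ether oxygen of the allyl group, whose alkene carbons are C8 and C9. The hydroxyl group stands on the next ring carbon beyond that, and a triphenylmethyl group sits elsewhere on the ring. Between the drawn structures, the C9-C3 bond forms and C9-C8 falls to a single bond, which leaves the radical on C8. The reaction is a six-membered ring closure by an aryl radical onto an allyl group.

The forecaster reasoned that an aryl radical should be very reactive and that the new carbon-carbon sigma bond should repay the lost alkene pi bond with energy to spare. It expected an early transition state with a long forming bond. It also thought that the tether would pull the partners together and make that bond slightly shorter than in an unconstrained addition. Attack at the terminal carbon C9 was expected to be intrinsically easy. The forecaster reasoned that the short tether would make a good approach to C9 hard, and that this should add a penalty to the barrier.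

For the numbers that come next, barriers count from the minimum on the reactant side, as gas-phase electronic energy. Behind both energies and geometries stands the neural network potential OrbMol v2.

The computation returns C9-C3 of length 2.32 Å at the saddle point. On the forming bond, the guess of 2.29 Å for C9-C3 ended up 0.03 Å too short. The alkene bond shows a C9-C8 distance of 1.32 Å at the reactant end of the path and C9-C8 at 1.34 Å at the transition state. The new ring carries C9-C3 at 1.51 Å at the product end of the path, beside a C9-C8 length of 1.48 Å in the path's last minimum.

Energetically, the step carries a 7.3 kcal/mol barrier. As for its height, the blind forecast of 8.5 kcal/mol for the barrier proved 1.2 kcal/mol too high. The balance of the step is a -38.7 kcal/mol reaction energy between the two end minima. One starting conformer stands behind the barrier. The potential aims to copy ωB97M-V in def2-TZVPD.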